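I have one pair of starting structures and two ways to join them. The molecules are `C1CC1[N+:5](=[CH2:7])[O-:6]` and `CC(C)C[C:9]#[CH:1]`. I read them atom by atom. The nitrone has N5 at its centre. N5 carries the three-membered carbon ring and the positive charge, and it has a double bond to the methylene carbon C7. O6 is bonded to N5 and carries the negative charge. In the alkyne, C9 carries a branched four-carbon chain and C1 carries a hydrogen.

C7 and O6 are the two nitrone ends that must find new partners. C1 and C9 are the two alkyne ends on offer. That leaves two pairings. On the substituted carbon at oxygen path, O6 bonds to C9 and C7 bonds to C1: `C1CC1[N+:5](=[CH2:7])[O-:6].CC(C)C[C:9]#[CH:1]>>CC(C)C[C:9]1=[CH:1][CH2:7][N:5](C2CC2)[O:6]1`. The product is `CC(C)C[C:9]1=[CH:1][CH2:7][N:5](C2CC2)[O:6]1`. On the substituted carbon at carbon path, the pairing swaps. C7 bonds to C9 and O6 bonds to C1: `C1CC1[N+:5](=[CH2:7])[O-:6].CC(C)C[C:9]#[CH:1]>>CC(C)C[C:9]1=[CH:1][O:6][N:5](C2CC2)[CH2:7]1`. That product is `CC(C)CC1=CON(C2CC2)C1`.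

Either way two bonds form and a five-membered ring closes. The ring holds C1, C9, C7, N5 and O6 in both products. What differs is who neighbours whom. In one product O6 is bonded to C9, the carbon with the chain. In the other, O6 is bonded to C1, and C9 has C7 as its ring neighbour. In both, C7-N5 drops to a single bond. The triple bond between C1 and C9 ends as a double bond.

To follow the new bonds I use lengths and one further measure: bond orders are Wiberg bond orders in the IAO basis, at B3LYP-D3(BJ)/def2-SVP. Three things are open. How long are the forming bonds at each transition state? How far have they come there? How high is each barrier?

I begin with the path that joins O6 to C9. Its transition state has lengths of 2.13 Å for C7-C1 and 2.20 Å for O6-C9 at the transition state of the substituted carbon at oxygen path. The reacting atoms form a ring of five atoms there. How far along are the two new bonds? C7-C1 has made 37% of its change in bond order. In the same structure, O6-C9 has made 26% of its change in bond order.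

Now the path that joins O6 to C1. Its transition state has lengths of 2.14 Å for C7-C9 and 2.12 Å for O6-C1 at the transition state of the substituted carbon at carbon path. Here too the reacting atoms form a ring of five atoms. C7-C9 has made 37% of its change in bond order. In the same structure, O6-C1 has made 29% of its change in bond order.

Next I want the barriers. Unless the sentence names something else, read every energy as electronic energy at ωB97M-V/def2-TZVP on geometries from B3LYP-D3(BJ)/def2-SVP in the gas phase and every barrier as measured from the separated molecules. I set the two paths side by side: from the substituted carbon at oxygen path to the substituted carbon at carbon path the barrier in electronic energy above the separated molecules at ωB97M-V/def2-TZVP//B3LYP-D3(BJ)/def2-SVP in the gas phase goes up by 2.4 kcal/mol, from 13.5 kcal/mol to 15.9 kcal/mol. Which of the two comes out ahead? The substituted carbon at oxygen path is favoured over the substituted carbon at carbon path, of the paths computed.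

What about the products? I compare the two five-membered rings. The reaction energy in electronic energy between the separate, relaxed molecules of the two sides at ωB97M-V/def2-TZVP//B3LYP-D3(BJ)/def2-SVP in the gas phase on the substituted carbon at oxygen path, -52.8 kcal/mol, is lower than that on the substituted carbon at carbon path, -49.1 kcal/mol. Where does each transition state stand along its path? The transition state is early in both paths. For the same two transition states I have a second pair of barriers: the barrier in electronic energy above the separated molecules at B3LYP-D3(BJ)/def2-SVP in the gas phase on the substituted carbon at carbon path, 11.2 kcal/mol, is higher than that on the substituted carbon at oxygen path, 8.7 kcal/mol.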